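`CC(=O)/[CH:9]=[N+:2](/C)[O-:3].c1ccc([C:8]#[CH:6])nc1`

The question is how high the barrier of this step stands, and what that number depends on.

C9 carries an acetyl group and a hydrogen and is double-bonded to N2. N2 bears a methyl group and O3, with a positive formal charge on N2 and a negative one on O3. On the other partner, C8 carries a pyridine ring and C6 a hydrogen, and C6 and C8 share a triple bond. Drawn with labels, the step is `CC(=O)/[CH:9]=[N+:2](/C)[O-:3].c1ccc([C:8]#[CH:6])nc1>>CC(=O)[C@@H:9]1[N:2](C)[O:3][C:8](c2ccccn2)=[CH:6]1`. Two bonds must form, C9-C6 and O3-C8, so a five-membered ring closes through C9, N2, O3, C8 and C6. C9-N2 drops to a single bond, and C6-C8, drawn triple in the reactant, is drawn double in the product. As drawn, from left to right, this step is a 1,3-dipolar cycloaddition of a nitrone to an alkyne.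

The forecaster reasoned that neither partner was strongly polarised. It expected the s-trans path to carry no special penalty. It thought that C9 would lose conjugation with the acetyl group at a small cost, and it judged an alkyne a slightly stiffer partner than an alkene. For the reaction energy the forecaster reasoned that a triple bond and the nitrone pi system would give way to two strong new single bonds and a conjugated double bond. It expected that exchange to release energy, more so than with an alkene partner, while the new ring and the weak nitrogen-oxygen bond should give some of it back.

Here the level is ωB97M-V/def2-TZVP//B3LYP-D3(BJ)/def2-SVP in the gas phase, energies are told in electronic energy and a barrier is measured from the separated molecules, save where something else is named. The calculation assigns this saddle point a barrier of 11.0 kcal/mol at ωB97M-V/def2-TZVP//B3LYP-D3(BJ)/def2-SVP in the gas phase, in electronic energy, above the separated molecules. The blind forecast of 17.0 kcal/mol for the barrier in electronic energy above the separated molecules at ωB97M-V/def2-TZVP//B3LYP-D3(BJ)/def2-SVP in the gas phase came out 6.0 kcal/mol too high.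

Now the kinds of energy, one after the other. Zero-point energy brings a barrier of 11.4 kcal/mol at ωB97M-V/def2-TZVP//B3LYP-D3(BJ)/def2-SVP in the gas phase, in electronic energy with zero-point energy, above the separated molecules. The enthalpy of activation is the enthalpy difference between the saddle point and the separated molecules, which counts zero-point and thermal energy along with the pressure-volume term. Enthalpy comes with a barrier of 11.2 kcal/mol at ωB97M-V/def2-TZVP//B3LYP-D3(BJ)/def2-SVP in the gas phase, in enthalpy, above the separated molecules. Free energy brings a barrier of 23.6 kcal/mol at ωB97M-V/def2-TZVP//B3LYP-D3(BJ)/def2-SVP in the gas phase, in free energy (harmonic, 1 atm), above the separated molecules. The treatment of the low modes brings a barrier of 24.9 kcal/mol at ωB97M-V/def2-TZVP//B3LYP-D3(BJ)/def2-SVP in the gas phase, in free energy (low modes after Grimme, 1 atm), above the separated molecules. The other standard state brings a barrier of 21.7 kcal/mol at ωB97M-V/def2-TZVP//B3LYP-D3(BJ)/def2-SVP in the gas phase, in free energy (harmonic, 1 M), above the separated molecules. With both treatments in place, the calculation has a barrier of 23.0 kcal/mol at ωB97M-V/def2-TZVP//B3LYP-D3(BJ)/def2-SVP in the gas phase, in free energy (low modes after Grimme, 1 M), above the separated molecules.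

The geometries now stay fixed while the method varies. Level after level on the same structures (the saddle point and the minima on both sides, from B3LYP-D3(BJ)/def2-SVP), the barrier in electronic energy above the separated molecules in the gas phase reads 6.7 kcal/mol at B3LYP-D3(BJ)/def2-SVP, 10.9 kcal/mol at B3LYP-D3(BJ)/def2-TZVP, 8.8 kcal/mol at M06-2X/6-31G(d), 11.5 kcal/mol at ωB97X-D/6-311+G(d,p) and 11.0 kcal/mol at ωB97M-V/def2-TZVP. Each method can also be set against the level of the geometry. With B3LYP-D3(BJ)/def2-SVP as the reference, B3LYP-D3(BJ)/def2-TZVP//B3LYP-D3(BJ)/def2-SVP gives a barrier, counted from the separated molecules, that is 4.2 kcal/mol higher, in electronic energy in the gas phase. Next, with B3LYP-D3(BJ)/def2-SVP as the reference, M06-2X/6-31G(d)//B3LYP-D3(BJ)/def2-SVP gives a barrier, counted from the separated molecules, that is 2.1 kcal/mol higher, in electronic energy in the gas phase. Then, with B3LYP-D3(BJ)/def2-SVP as the reference, ωB97X-D/6-311+G(d,p)//B3LYP-D3(BJ)/def2-SVP gives a barrier, counted from the separated molecules, that is 4.8 kcal/mol higher, in electronic energy in the gas phase.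

The step ends in the five-membered ring. The path has a reaction energy of -43.5 kcal/mol at ωB97M-V/def2-TZVP//B3LYP-D3(BJ)/def2-SVP in the gas phase, in electronic energy, between the minima at the two ends of the path. The same path shows a reaction energy of -37.3 kcal/mol at B3LYP-D3(BJ)/def2-SVP in the gas phase, in electronic energy, between the minima at the two ends of the path. The separated molecules give a reaction energy of -53.7 kcal/mol at ωB97M-V/def2-TZVP//B3LYP-D3(BJ)/def2-SVP in the gas phase, in electronic energy, between the separate, relaxed molecules of the two sides. The blind forecast of -42.0 kcal/mol for the reaction energy in electronic energy between the separate, relaxed molecules of the two sides at ωB97M-V/def2-TZVP//B3LYP-D3(BJ)/def2-SVP in the gas phase came out 11.7 kcal/mol too high.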